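`COC[C:2]#[N+:9][CH2-:1].C[C:7](C)=[N:8]CC#N`

You asked me: when the group on C2 is swapped in this ring closure, what else changes along with the barrier?

Let me put that more sharply: how high is the barrier for each of the four groups, and where do the two new bonds stand at the transition state?

Take the drawing slowly, beginning with one member, the methoxymethyl one: `COC[C:2]#[N+:9][CH2-:1].C[C:7](C)=[N:8]CC#N>>COC[C:2]1=[N:9][CH2:1][N:8](CC#N)[C:7]1(C)C`. The atom labels are what you need here. On the left stands `COC[C:2]#[N+:9][CH2-:1]`, where the chain C2, N9, C1 carries the reactive end of the molecule. N9 bears a formal positive charge, and C1 is a methylene end with a formal negative charge. Beside it stands `C[C:7](C)=[N:8]CC#N`, with C7-N8 drawn as a double bond. C7 bears two methyl groups, and N8 bears a methylene carrying the cyano group.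

Now ask which bonds must change to get from left to right. Two bonds form: C2-C7 and C1-N8. C7-N8 drops to a single bond, and C2-N9 drops from a triple to a double bond. Look at the right-hand side, `COC[C:2]1=[N:9][CH2:1][N:8](CC#N)[C:7]1(C)C`, and count its ring: it has five members. Walk round it from C2 and you pass C7, N8, C1 and N9, then return to C2.

All of that is common to the four members, and the second molecule is the same throughout. What varies is the group on C2, and C2 is itself one of the atoms that takes up a new bond. Write the other three starting molecules down. The isopropyl member begins from `[CH2-][N+]#CC(C)C`, the propyl member from `[CH2-][N+]#CCCC` and the cyclopropyl member from `[CH2-][N+]#CC1CC1`.

Now look at the atom sitting directly on C2. In every member it is a carbon, and that gives us a way of sorting them. In the methoxymethyl and propyl members this carbon is a methylene with one other heavy atom beyond it: oxygen in the methoxymethyl group, carbon in the propyl group. In the isopropyl and cyclopropyl members this carbon bears one hydrogen and two other carbons. The cyclopropyl group is a three-membered ring. The methoxymethyl group alone carries an oxygen, two bonds away from C2.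

So the drawing gives us two pairs, and every difference lies on the far side of C2 from the ring being built. How high is the barrier in each case?

We need a convention for the energies. Here the level is ωB97M-V/def2-TZVP//B3LYP-D3(BJ)/def2-SVP in the gas phase, energies are told in electronic energy and a barrier is measured from the separated molecules, save where something else is named.

Start with the methoxymethyl and isopropyl groups: the barrier in electronic energy above the separated molecules at ωB97M-V/def2-TZVP//B3LYP-D3(BJ)/def2-SVP in the gas phase for the methoxymethyl member, 4.9 kcal/mol, is higher than that for the isopropyl member, 2.8 kcal/mol. Now the propyl and cyclopropyl groups: the barrier in electronic energy above the separated molecules at ωB97M-V/def2-TZVP//B3LYP-D3(BJ)/def2-SVP in the gas phase for the propyl member, 3.3 kcal/mol, and that for the cyclopropyl member, 4.3 kcal/mol, are about the same. Across all four, the calculation spans a range of 2.1 kcal/mol between the lowest and the highest value of the barrier in electronic energy above the separated molecules at ωB97M-V/def2-TZVP//B3LYP-D3(BJ)/def2-SVP in the gas phase in the series. A second yardstick gives a range of 2.0 kcal/mol between the lowest and the highest value of the barrier in electronic energy above the separated molecules at B3LYP-D3(BJ)/def2-SVP in the gas phase in the series.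

With the barriers in hand, we can take your question one quantity at a time. Does the reaction energy change from member to member along with the barrier? The ring closure comes with a reaction energy of -65.3 kcal/mol in electronic energy between the separate, relaxed molecules of the two sides at ωB97M-V/def2-TZVP//B3LYP-D3(BJ)/def2-SVP in the gas phase for the methoxymethyl member. Next stands a reaction energy of -66.8 kcal/mol in electronic energy between the separate, relaxed molecules of the two sides at ωB97M-V/def2-TZVP//B3LYP-D3(BJ)/def2-SVP in the gas phase for the isopropyl member. Beside these lies a reaction energy of -67.0 kcal/mol in electronic energy between the separate, relaxed molecules of the two sides at ωB97M-V/def2-TZVP//B3LYP-D3(BJ)/def2-SVP in the gas phase for the propyl member. The remaining group gives a reaction energy of -66.0 kcal/mol in electronic energy between the separate, relaxed molecules of the two sides at ωB97M-V/def2-TZVP//B3LYP-D3(BJ)/def2-SVP in the gas phase for the cyclopropyl member.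

Now turn to the geometry of the transition state, one bond at a time. How long is C1-N8 in each member? In rising order of the length of C1-N8 at the transition state: the methoxymethyl member, 2.46 Å; the isopropyl member, 2.51 Å, and the propyl member, 2.52 Å, and the cyclopropyl member, 2.53 Å, about the same.

And the other new bond, the one that reaches C2 itself, where the group varies? The optimised structures have a C2-C7 distance of 2.16 Å at the transition state of the methoxymethyl member and a C2-C7 distance of 2.18 Å at the transition state of the isopropyl member. The remaining pair shows a C2-C7 distance of 2.18 Å at the transition state of the propyl member and a C2-C7 distance of 2.15 Å at the transition state of the cyclopropyl member.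

Distances are one measure; the change in bonding is another, and for that we need a definition. By bond order is meant the Wiberg bond order in the IAO basis, at B3LYP-D3(BJ)/def2-SVP.

Where on the path does the transition state lie? The transition state is early in all four members.

How far has each new bond come? Go through the members in turn and keep the two bonds of each member in one sentence. C2-C7 has made 36% of its change in bond order at the transition state of the methoxymethyl member, and C1-N8 has made 22% of its change in bond order. C2-C7 has made 35% of its change in bond order at the transition state of the isopropyl member, and C1-N8 has made 21% of its change in bond order. C2-C7 has made 35% of its change in bond order at the transition state of the propyl member, and C1-N8 has made 21% of its change in bond order. C2-C7 has made 37% of its change in bond order at the transition state of the cyclopropyl member, and C1-N8 has made 21% of its change in bond order.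

One member allows a direct statement on its two bonds: at the transition state of the cyclopropyl member, C1-N8 is less advanced than C2-C7.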